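Which bonds change in `C[C:5](=O)[O:6]/[C:2](C)=[CH:3]\[C:1](C)=[N:7]\CC#N>>C[C:5](=O)[N:7](CC#N)/[C:1](C)=[CH:3]\[C:2](C)=[O:6]`, and how high is the barrier of this step? N7-C5 has to form and O6-C5 has to break. As drawn, from left to right, this step is a 1,5-shift of an acyl group from oxygen to nitrogen. The reactant holds an open chain of five atoms between the two ends of the shift: O6, C2, C3, C1 and N7. O6 is the single-bonded oxygen of an acetate ester, and C5 is the carbonyl carbon of that ester, bearing a methyl group and a doubly bonded oxygen. C2 bears O6 and a methyl group and is double-bonded to C3, which carries one hydrogen and joins C1. C1 bears a methyl group of its own and is double-bonded to the imine nitrogen N7, whose other substituent is a cyanomethyl group. In the product N7 is an amide nitrogen, bearing the acetyl group, C1 and the cyanomethyl group. Along the chain, C1-C3 rises to a double bond, C3-C2 drops to a single bond, C2-O6 rises to a double bond and N7-C1 drops to a single bond, leaving O6 as a ketone oxygen on C2. Both barriers are electronic energies in the gas phase, counted from the reactant at its lowest located minimum, on geometries from B3LYP-D3(BJ)/def2-SVP. The barrier of this step: 5.8 kcal/mol at B3LYP-D3(BJ)/def2-SVP; 7.5 kcal/mol at B3LYP-D3(BJ)/def2-TZVP; the move, +1.7 kcal/mol. Of its class 146 steps are computed alike: for them that move has a median of +2.0 kcal/mol, and eight of ten lie between +0.8 kcal/mol and +2.7 kcal/mol: this step lies inside that span. For a next step of this class computed alike, add the class's median to its barrier at B3LYP-D3(BJ)/def2-SVP and allow 1.2 kcal/mol either way for the barrier at B3LYP-D3(BJ)/def2-TZVP: in the class itself that held for eight of ten or more of the steps. Taken as it is, this step's barrier at B3LYP-D3(BJ)/def2-SVP misses the one at B3LYP-D3(BJ)/def2-TZVP by 1.7 kcal/mol; adding the median gives 7.8 kcal/mol and leaves 0.3 kcal/mol: within the allowance. This step is itself among the 146 steps counted.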